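The groups on and next to the reacting atoms can be read straight off the drawing: `CC(C)(C)[N+:1](=[CH2:8])[O-:9].N#C[C:2](C#N)=[CH2:3]>>CC(C)(C)[N:1]1[CH2:8][C:2](C#N)(C#N)[CH2:3][O:9]1`. As drawn, from left to right, this step is a 1,3-dipolar cycloaddition of a nitrone to an alkene.

In the nitrone `[CH2:8]=[N+:1]([O-:9])C(C)(C)C`, N1 carries a tert-butyl group and a formal plus charge, and it is joined by a double bond to C8 and by a single bond to O9, which carries the formal minus charge. C8 is a methylene end, with two hydrogens on it. In the alkene `[CH2:3]=[C:2](C#N)C#N`, C2 carries two cyano groups and C3 is a methylene end with two hydrogens. The cyano groups and the tert-butyl group stay as drawn throughout the step. The three atoms C8, N1 and O9 of the nitrone meet the two alkene carbons C2 and C3.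

Two bonds form. C8-C2 joins the carbon end of the nitrone to the alkene carbon with the cyano groups, and O9-C3 joins the nitrone oxygen to the methylene end of the alkene. The reverse pairing, C8 to C3 and O9 to C2, is not the reaction drawn here. In the same step C8-N1 drops to a single bond and C2-C3 drops to a single bond. N1-O9 is drawn as a single bond on both sides.

The product `CC(C)(C)[N:1]1[CH2:8][C:2](C#N)(C#N)[CH2:3][O:9]1` is a neutral five-membered ring holding N1 and O9 side by side. C2 now bears its two cyano groups and two ring bonds to carbon, and N1 bears the tert-butyl group and no formal charge.

Electronic energies in the gas phase, barriers from the complex of the two partners; both levels on geometries from B3LYP-D3(BJ)/def2-SVP. A complex of the two molecules lies 10.5 kcal/mol below them at M06-2X/def2-TZVP, and the saddle point 3.2 kcal/mol below them: counted from the separated molecules the barrier would be negative, so the barriers here count from the complex. +0.5 kcal/mol: by so much this step's barrier moves from M06-2X/def2-TZVP, 7.3 kcal/mol, to ωB97M-V/def2-TZVP, 7.8 kcal/mol. Of its class 386 steps are computed alike: for them that move has a median of -0.7 kcal/mol, and eight of ten lie between -1.1 kcal/mol and -0.1 kcal/mol: this step lies over the upper end of that span. For a next step of this class computed alike: add the class's median to the barrier at M06-2X/def2-TZVP and allow for 0.6 kcal/mol: in eight of ten or more of these steps the sum lay that near the barrier at ωB97M-V/def2-TZVP. For this step the sum did not come within the allowance: 6.6 kcal/mol, 1.2 kcal/mol from its barrier at ωB97M-V/def2-TZVP; with nothing added the two barriers lie 0.5 kcal/mol apart; this step is one of the 386 steps counted.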